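Look at the drawn reaction with me, group by group: `c1c(Cl)cc(cc1)C(c1[c:9]([O-:2])c2ccccc2s1)=O.[CH3:3][Cl:4]>>Clc1cc(C(c2sc3c([c:9]2[O:2][CH3:3])cccc3)=O)ccc1.[Cl-:4]`. On the left, O2 carries the negative charge and sits on C9, a carbon of the five-membered sulfur ring. Next to C9 in that ring stands the carbon that bears the ketone carbonyl, and the carbonyl carries a chlorophenyl ring. The other partner is small: C3 is a methyl carbon with three hydrogens and with Cl4 as its only other neighbour. What has to happen? O2-C3 forms and C3-Cl4 breaks, and on the right you see the methyl ether and a chloride ion.

The step is a halide displacement at carbon by an aryloxide.

What would you make of that oxygen if you had only the drawing? The forecaster reasoned that its charge would be spread through C9 into the ketone carbonyl and the rings. The forecaster judged that this should make the anion stabilised and weakly basic. Such an anion should behave like a carboxylate and unlike a strong oxyanion, and the forecaster inferred a barrier of that kind. The forecaster concluded that a weak nucleophile and an unfavourable energy balance should give a rather late transition state. That would leave C3-Cl4 stretched beyond its normal length and O2-C3 fairly advanced.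

Now, where do the numbers come from? A neural network potential named OrbMol v2 supplied both geometries and energies. Counting starts at the two partners' complex, in gas-phase electronic energy, if nothing else is said.

Take the reactant: it shows C3-Cl4 of length 1.80 Å at the start of the path. And the product? It has O2-C3 measuring 1.44 Å at the path's product end. What lies between these two pictures? The computed saddle point has O2-C3 of length 1.87 Å and C3-Cl4 at 2.37 Å in the transition state. The forecast of 1.93 Å for O2-C3 proved 0.06 Å too long. As for the bond to chlorine, the guess of 2.17 Å for C3-Cl4 lay 0.20 Å too short.

Now the bond orders: what do they say? Wiberg bond orders and charges were taken from GFN2-xTB. At the saddle point you read a bond order of 0.47 for O2-C3 at the transition state and a bond order of 0.39 for C3-Cl4. Beside them stands a bond order of 1.31 for C9-O2. Which partner gives up charge? The substrate has given up charge at the transition state, and the chloromethane has taken up charge at the transition state.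

That leaves the question of height. The step comes with a 25.1 kcal/mol barrier. The blind guess of 23.0 kcal/mol for the barrier lay 2.1 kcal/mol too low. A single initial conformer stands behind the barrier. The potential imitates ωB97M-V with def2-TZVPD.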